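`C[Si](C)(C)C[C:5]1=[CH:8][CH:7]=[CH:9][C@H:2]1[SiH3:4]`

Look at one thing only: the group on C5. In `C[Si](C)(C)CC1=CC=C[C@H]1[SiH3]` it is (trimethylsilyl)methyl, in `FC1=CC=C[C@H]1[SiH3]` it is fluoro, and nothing else differs. Where does that group sit relative to the reacting atoms? You find out by reading the reaction itself, here for the (trimethylsilyl)methyl member: `C[Si](C)(C)C[C:5]1=[CH:8][CH:7]=[CH:9][C@H:2]1[SiH3:4]>>C[Si](C)(C)C[C@:5]1([SiH3:4])[CH:8]=[CH:7][CH:9]=[CH:2]1`. The silyl group on C2 moves to the neighbouring ring carbon, C5. Si4-C5 forms and Si4-C2 breaks. Around the five-membered ring, C2-C9 rises to a double bond, C8-C7 rises to a double bond, C5-C8 drops to a single bond and C7-C9 drops to a single bond.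

You can see that the varied group stands on an atom that gains a bond, and that its neighbour, C2, loses one. Two questions are open, then. How high is the barrier for each member? And what happens at each transition state to the bond forming at the substituted carbon and to the bond breaking at its neighbour?

Take the barrier. What follows is electronic energy at ωB97M-V/def2-TZVP on geometries from B3LYP-D3(BJ)/def2-SVP in the gas phase wherever nothing else is named, with each barrier counted from the reactant at its lowest located minimum. In the calculation, from the fluoro member to the (trimethylsilyl)methyl member the barrier in electronic energy above the reactant at its lowest located minimum at ωB97M-V/def2-TZVP//B3LYP-D3(BJ)/def2-SVP in the gas phase goes down by 5.0 kcal/mol, from 18.2 kcal/mol to 13.2 kcal/mol.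

Now open each transition state and take the bonds one at a time. Bond orders are Wiberg bond orders in the IAO basis, at B3LYP-D3(BJ)/def2-SVP. Start at C5, the atom that carries the varied group: what does the new bond to silicon look like in each member? The two members are about the same in the Si4-C5 distance and the share of its change in bond order that Si4-C5 has made, all at the transition state.

Move to the other bond at the migrating silicon. How long is Si4-C2 in the two structures? Si4-C2 at the transition state of the fluoro member, 2.22 Å, is longer than that bond at the transition state of the (trimethylsilyl)methyl member, 2.16 Å. And how far has that bond travelled in its change of bond order? The share of its change in bond order that Si4-C2 has made at the transition state of the (trimethylsilyl)methyl member, 51%, is smaller than that at the transition state of the fluoro member, 57%.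

Now hold the two bonds at silicon against each other within each structure. Si4-C5 at the transition state of the (trimethylsilyl)methyl member, 2.15 Å, and Si4-C2, 2.16 Å, are about the same. Beside that, Si4-C2 at the transition state of the fluoro member, 2.22 Å, is longer than Si4-C5, 2.14 Å. Where on the path do these saddle points stand? The transition state is central in both members.

Where does the step end? In each product, silicon and the varied group share the carbon C5. The reaction energy in electronic energy between the separate, relaxed molecules of the two sides at ωB97M-V/def2-TZVP//B3LYP-D3(BJ)/def2-SVP in the gas phase for the fluoro member, 8.4 kcal/mol, is higher than that for the (trimethylsilyl)methyl member, 4.3 kcal/mol.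

Look at the pair of barriers once again. The barrier in electronic energy above the reactant at its lowest located minimum at B3LYP-D3(BJ)/def2-SVP in the gas phase for the fluoro member, 19.8 kcal/mol, is higher than that for the (trimethylsilyl)methyl member, 14.9 kcal/mol.

Does the Si4-C2 distance at the transition state go along with the barrier here?

In this pair the lower barrier in electronic energy above the reactant at its lowest located minimum at ωB97M-V/def2-TZVP//B3LYP-D3(BJ)/def2-SVP in the gas phase goes with the shorter Si4-C2 distance at the transition state.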